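The forecaster could see the structures, the bonds that change, the level and the medium. It could see no number of the calculation. The reaction as drawn is `O([C@@H]1c2[c:3](c(ccc2C(O1)=O)[C@]1(CCCC(C)(C)C1)C)[CH:6]C)C.c1(S(=O)([CH:7]=[CH2:8])=O)ccccc1>>c12[c:3]([C@@H:6]([CH2:8][CH:7]S(=O)(=O)c3ccccc3)C)c(ccc1C(O[C@@H]2OC)=O)[C@@]1(CC(C)(CCC1)C)C`. As drawn, the step is an addition of a carbon radical to an alkene bearing an acceptor group. In the product C6 is joined to C8, and C8-C7 becomes a single bond.

How high should the barrier be? The forecaster reasoned that the sulfone should make the alkene electron-poor and suit a mildly nucleophilic benzylic radical. It expected attack at the unsubstituted end to avoid the sulfonyl group. Against this, it expected the loss of benzylic delocalisation to leave a real electronic barrier. The forecaster judged that the groups at both ortho positions should shield C6 slightly more than any twisting of the radical centre would activate it. It also expected the lactone carbonyl to weaken the radical's nucleophilicity slightly. The forecaster argued that most of the entropy penalty should be paid before the climb. It therefore expected the free energy barrier to stand only somewhat above the electronic one.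

What should the forming bond measure? The forecaster reasoned that a moderately exothermic addition of a stabilised radical should have an early transition state with a long forming bond. It expected the shielding around C6 to stretch that distance slightly further.

Now the calculation. Behind the coordinates and energies stands the neural network potential OrbMol v2. The measure is gas-phase free energy (Grimme's treatment of low modes, at 298 K and 1 atm), from the two partners' complex.

How high is the climb? The addition comes with a barrier of 14.9 kcal/mol. The blind forecast of 12.0 kcal/mol for the barrier ended up 2.9 kcal/mol too low. The start is one located arrangement of the partners, in one conformer, which need not be the lowest.

What does the step release? The calculation assigns it a reaction energy of -4.9 kcal/mol from one end of the path to the other.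

What happens in the alkene? The optimised structures have C8-C7 measuring 1.32 Å at the reactant end of the path, C8-C7 measuring 1.36 Å at the saddle and C8-C7 measuring 1.48 Å at the product end of the path.

What happens between the ring and the radical carbon? The same three structures have a C3-C6 separation of 1.41 Å at the reactant end, C3-C6 measuring 1.46 Å at the saddle point and C3-C6 measuring 1.52 Å at the product end of the path.

What of the bond that forms? The product has C6-C8 of length 1.56 Å at the product end of the path. The saddle point has a C6-C8 separation of 2.14 Å in the transition state. The forecast of 2.30 Å for C6-C8 lay 0.16 Å too long. The potential was fitted to ωB97M-V with def2-TZVPD.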